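`CC[C:5](C)=[N+:1]=[N-:4].[CH:3]#[CH:2]`

Look at the diazo carbon, C5, in `CC[C:5](C)=[N+:1]=[N-:4]`: it carries a methyl group and an ethyl group. Now keep the methyl group and swap the ethyl group. You get `C[C:5](=[N+:1]=[N-:4])c1ccccc1` with a phenyl group on C5, `CC(=O)C(C)=[N+]=[N-]` with an acetyl group, `COC(=O)C(C)=[N+]=[N-]` with a methoxycarbonyl group and `CC(C#N)=[N+]=[N-]` with a cyano group.

What do all five share? Each diazo compound meets acetylene, `C#C`, and each time the same atoms react. For the ethyl member you can follow them here: `CC[C:5](C)=[N+:1]=[N-:4].[CH:3]#[CH:2]>>CC[C@@:5]1(C)[N:1]=[N:4][CH:2]=[CH:3]1`. Two bonds form, C5-C3 and N4-C2, and at the transition state the reacting atoms form a ring of five atoms.

Where does the varied group sit? Directly on C5, an end of the diazo unit and an atom that takes a new bond. The other end, N4, lies two bonds away from C5, with N1 between them.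

You can sort the five by the atom joined to C5. In the ethyl member it is a carbon with single bonds only. In the phenyl member it is a ring carbon. In the acetyl and methoxycarbonyl members it is a carbon double-bonded to oxygen, and in the cyano member it is a carbon triple-bonded to nitrogen.

What can one expect from the drawings alone? The forecaster reasoned that the barrier would depend chiefly on how electron-rich and how easily distorted the dipole would be. The forecaster reasoned that two simple alkyl groups would push density into the dipole and offer no conjugation to lose, so the ethyl member should have the lowest barrier. The forecaster thought that the phenyl ring would stabilise the dipole but also raise its filled orbital, and it expected that this member would come next. The acetyl, methoxycarbonyl and cyano groups should drain density from the reacting ends and delay attack by C5. The forecaster argued that the compact, linear cyano group would conjugate less intimately than a planar carbonyl, so it should be the least penalised of the three. The forecaster judged that the acetyl group would delocalise more strongly than the methoxycarbonyl group, and it expected that the acetyl member would have the highest barrier, with the methoxycarbonyl member just below it.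

Before any number, a word on the convention: energies are given in electronic energy at ωB97M-V/def2-TZVP//B3LYP-D3(BJ)/def2-SVP in the gas phase, unless something else is named, and a barrier is counted from the separated molecules. How high are the barriers, then? The blind forecast that the barriers would rise in the order the ethyl member, the phenyl member, the cyano member, the methoxycarbonyl member and the acetyl member holds as far as the calculation tells them apart: in rising order of the barrier in electronic energy above the separated molecules at ωB97M-V/def2-TZVP//B3LYP-D3(BJ)/def2-SVP in the gas phase: the ethyl member, 11.7 kcal/mol; the phenyl member, 14.5 kcal/mol; the acetyl member, 16.0 kcal/mol, and the cyano member, 16.2 kcal/mol, and the methoxycarbonyl member, 16.8 kcal/mol, about the same. Across the five, the calculation gives a range of 5.1 kcal/mol between the lowest and the highest value of the barrier in electronic energy above the separated molecules at ωB97M-V/def2-TZVP//B3LYP-D3(BJ)/def2-SVP in the gas phase in the series.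

Now the reaction energies. In rising order of the reaction energy in electronic energy between the separate, relaxed molecules of the two sides at ωB97M-V/def2-TZVP//B3LYP-D3(BJ)/def2-SVP in the gas phase: the ethyl member, -59.9 kcal/mol; the phenyl member, -53.5 kcal/mol, and the cyano member, -52.7 kcal/mol, about the same; the acetyl member, -50.1 kcal/mol, and the methoxycarbonyl member, -49.3 kcal/mol, about the same. Does the reaction energy go along with the barrier here?

Among the five members, in every pair that differs in both, the lower barrier in electronic energy above the separated molecules at ωB97M-V/def2-TZVP//B3LYP-D3(BJ)/def2-SVP in the gas phase goes with the lower reaction energy between the separate, relaxed molecules of the two sides; in one further pair the barrier differs though the reaction energy does not.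

Turn now to the saddle points themselves. The optimised structures have C5-C3 at 2.23 Å and N4-C2 at 2.38 Å at the transition state of the ethyl member and C5-C3 at 2.22 Å and N4-C2 at 2.29 Å at the transition state of the phenyl member. The remaining three have C5-C3 at 2.24 Å and N4-C2 at 2.26 Å at the transition state of the cyano member, C5-C3 at 2.21 Å and N4-C2 at 2.25 Å at the transition state of the acetyl member and C5-C3 at 2.21 Å and N4-C2 at 2.26 Å at the transition state of the methoxycarbonyl member. Does the N4-C2 distance at the transition state go along with the barrier here?

Among the five members, in every pair that differs in both, the lower barrier in electronic energy above the separated molecules at ωB97M-V/def2-TZVP//B3LYP-D3(BJ)/def2-SVP in the gas phase goes with the longer N4-C2 distance at the transition state; in two further pairs the barrier differs though that distance does not.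

How far have the forming bonds come? You need one definition for that: by bond order is meant the Wiberg bond order in the IAO basis, at B3LYP-D3(BJ)/def2-SVP. In the calculation, the transition state is early in all five members. Member by member, the two forming bonds have made 25% of their change in bond order on average at the transition state of the ethyl member, and the two forming bonds have made 27% of their change in bond order on average at the transition state of the phenyl member. For the remaining three, the two forming bonds have made 27% of their change in bond order on average at the transition state of the cyano member, the two forming bonds have made 28% of their change in bond order on average at the transition state of the acetyl member, and the two forming bonds have made 29% of their change in bond order on average at the transition state of the methoxycarbonyl member. And how evenly do the two new bonds change? In rising order of the synchronicity at the transition state: the ethyl member, 0.85; the phenyl member, 0.91, and the acetyl member, 0.92, and the methoxycarbonyl member, 0.92, and the cyano member, 0.93, about the same.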